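`N#CC[N:4]=[N+:8]=[N-:2].C/[CH:1]=[CH:7]/[N+](=O)[O-]`

I start with the bonds. N4-C7 forms. N2-C1 forms. Nothing breaks outright in the drawing. Now I check that against the structures.

One partner is the azide `N#CC[N:4]=[N+:8]=[N-:2]`. It is a chain of three nitrogens, N4, N8, N2. N4 carries the methylene group that bears the cyano group. N8 sits in the middle with a formal positive charge. N2 is the terminal nitrogen with a formal negative charge.

The other partner is the nitroalkene `C/[CH:1]=[CH:7]/[N+](=O)[O-]`. C1 carries the methyl group. C7 carries the nitro group. A double bond is drawn from C1 to C7.

The product is `C[C@H:1]1[N:2]=[N:8][N:4](CC#N)[C@@H:7]1[N+](=O)[O-]`. I trace the ring as drawn: C1, N2, N8, N4, C7, back to C1. Five members. The substituted nitrogen N4 ends up on the nitro-bearing carbon C7. The terminal nitrogen N2 ends up on the methyl-bearing carbon C1. C7-C1 drops to a single bond. N4-N8 drops to a single bond. N8 and N2 are still drawn with a double bond in the product, and both formal charges are gone.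

So the bookkeeping is settled. What remains open? Is there one stage or several on the way? Where on the path does the transition state lie? How long are the two new bonds there? How high is the climb? Where does each new bond reach the midpoint of its change?

I fix my terms. For the bonds, by bond order is meant the Wiberg bond order in the IAO basis. For the energies, unless something else is named, an energy here is an electronic energy at B3LYP-D3(BJ)/def2-SVP in the gas phase, and a barrier is counted from the complex of the two partners.

The question of stages I take at once: in the calculation, the path has a single stage. That leaves one saddle point to find, and the reacting atoms form a ring of five atoms there.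

Where is it? According to the computed path, the transition state comes at 46% of the stretch of the path in which the bonds change. Also, judged by how far the bond changes have come, the transition state is early.

I go to that point and look at the two nitrogen-carbon contacts. 46% into the stretch of the path in which the bonds change, the electronic energy at B3LYP-D3(BJ)/def2-SVP in the gas phase stands at 22.3 kcal/mol above the complex of the two partners; N4-C7 is 2.12 Å long (bond order 0.34), N2-C1 is 2.03 Å long (0.42).

This is the top, and the climb to it comes out as a barrier of 22.3 kcal/mol in electronic energy above the complex of the two partners at B3LYP-D3(BJ)/def2-SVP in the gas phase. On the same geometry, the second method gives a barrier of 25.6 kcal/mol in electronic energy above the complex of the two partners at ωB97M-V/def2-TZVP//B3LYP-D3(BJ)/def2-SVP in the gas phase.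

Now the midpoints of the two new bonds, one by one. On the nitro-bearing side, N4-C7 reaches half of its change at 60% of the stretch of the path in which the bonds change. On the methyl-bearing side, N2-C1 reaches half of its change at 50% of that stretch.

What is left is the product end. I look at the same two bonds again, and at where the energy stands relative to my zero. 96% into the stretch of the path in which the bonds change, the electronic energy at B3LYP-D3(BJ)/def2-SVP in the gas phase stands at 7.9 kcal/mol below the complex of the two partners; N4-C7 is 1.56 Å long (bond order 0.92), N2-C1 is 1.53 Å long (0.94).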